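Notes to self on this ring expansion. Start from the drawing, `C[C:9](N[C:4]1([OH:3])N[C:2]1(C)C)=[O:1]>>C[C:9]1([OH:1])N[C:4](=[O:3])N[C:2]1(C)C`. The reactant `C[C:9](=[O:1])N[C:4]1([OH:3])N[C:2]1(C)C` has a three-membered ring made of C4, C2 and a nitrogen. C4 carries the hydroxyl group O3-H3 and, outside the ring, an amide nitrogen. That nitrogen leads on to the acetyl carbon C9, which holds a methyl group and the carbonyl oxygen O1. C2 carries two methyl groups.

The product `C[C:2]1(C)N[C:4](=[O:3])N[C:9]1(C)[OH:1]` is a five-membered ring. To get there, C9-C2 forms and C2-C4 breaks, so C2 passes from C4 to the acetyl carbon. The proton changes sides in the same step: O3-H3 breaks and O1-H3 forms. As drawn, C4-O3 rises to a double bond and C9-O1 drops to a single bond, so the carbonyl group ends up on C4 and the hydroxyl group on C9. At the saddle point the reacting atoms form a ring of six atoms.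

The saddle point and the minima on both sides of it were optimised at B3LYP-D3(BJ)/def2-SVP; every other level is a single point on those geometries. Two questions to keep open. How high is the barrier for this step? What does each of the other levels do to that number?

Convention before any energy: energies are given in electronic energy at B3LYP-D3(BJ)/def2-SVP in the gas phase, unless something else is named, and a barrier is counted from the minimum at the reactant end of the path.

Shifts come before the absolute values, taking the levels in the order their names suggest. With the same basis set, going from B3LYP-D3(BJ)/def2-SVP to B3LYP/def2-SVP//B3LYP-D3(BJ)/def2-SVP, in electronic energy in the gas phase, raises the barrier, counted from the minimum at the reactant end of the path, by 2.2 kcal/mol. Next level: going from B3LYP-D3(BJ)/def2-SVP to M06-2X/def2-TZVP//B3LYP-D3(BJ)/def2-SVP, in electronic energy in the gas phase, raises the barrier, counted from the minimum at the reactant end of the path, by 4.6 kcal/mol. For the remaining level, going from B3LYP-D3(BJ)/def2-SVP to ωB97M-V/def2-TZVP//B3LYP-D3(BJ)/def2-SVP, in electronic energy in the gas phase, raises the barrier, counted from the minimum at the reactant end of the path, by 4.9 kcal/mol.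

Now the barriers themselves, same order. For this saddle point, the barrier in electronic energy above the minimum at the reactant end of the path in the gas phase, always with the saddle point and the minima on both sides as optimised at B3LYP-D3(BJ)/def2-SVP, comes to 55.4 kcal/mol at B3LYP-D3(BJ)/def2-SVP, 57.7 kcal/mol at B3LYP/def2-SVP, 60.1 kcal/mol at M06-2X/def2-TZVP and 60.3 kcal/mol at ωB97M-V/def2-TZVP.

Reaction energies get their own paragraph. How does the five-membered product sit relative to the reactant? At the geometry's own level the computed value is a -36.4 kcal/mol reaction energy in electronic energy between the minima at the two ends of the path at B3LYP-D3(BJ)/def2-SVP in the gas phase. The first single point gives a -33.7 kcal/mol reaction energy in electronic energy between the minima at the two ends of the path at B3LYP/def2-SVP//B3LYP-D3(BJ)/def2-SVP in the gas phase. Next comes a -34.0 kcal/mol reaction energy in electronic energy between the minima at the two ends of the path at M06-2X/def2-TZVP//B3LYP-D3(BJ)/def2-SVP in the gas phase. The final entry is a -35.9 kcal/mol reaction energy in electronic energy between the minima at the two ends of the path at ωB97M-V/def2-TZVP//B3LYP-D3(BJ)/def2-SVP in the gas phase.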